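Notes to self on the fragmentation of `NC(=O)C(=O)NO`, starting at the reactant end, where every bond is still as drawn. With labels the molecule is `N[C:4](=O)[C:2](=O)[NH:5]O`. Two carbonyl carbons, C4 and C2, are joined directly. C4 carries the amino group. C2 carries N5, and N5 holds a hydroxy group and the hydrogen H5. The whole reaction is `N[C:4](=O)[C:2](=O)[NH:5]O>>N[CH:4]=O.O=[C:2]=[N:5]O`.

What the drawing demands: the products are `N[CH:4]=O` and `O=[C:2]=[N:5]O`. C2-C4 breaks, which splits the skeleton into its two carbonyl pieces. N5-H5 breaks, and C4-H5 forms: H5 leaves the nitrogen and ends up on the carbonyl carbon of the amide fragment. N5-C2 rises to a double bond in the fragment that keeps the hydroxy group on nitrogen. The reacting atoms C4, C2, N5 and H5 form a ring of four atoms at the transition state.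

Questions to carry along the path. Where in the stretch of bond changes does the transition state lie? Do the bonds change in one go or in separate stages? How far has each of the three bonds come at the top? How high is the top?

Conventions, to save looking them up again: the level is B3LYP-D3(BJ)/def2-SVP in the gas phase and the energies are given in electronic energy, unless something else is named; a barrier is counted from the minimum at the reactant end of the path. Also, bond orders are Wiberg bond orders in the IAO basis.

Start of the stretch. The things to look at are the distance from H5 to C4 across the ring, and the state of the bond between the two carbonyl carbons. In the calculation, 1% into the stretch of the path in which the bonds change, the electronic energy at B3LYP-D3(BJ)/def2-SVP in the gas phase stands at 26.8 kcal/mol above the minimum at the reactant end of the path; C4-H5 is 2.39 Å long (bond order 0.00), N5-H5 is 1.02 Å long (0.88), C2-C4 is 1.78 Å long (0.73).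

Next, the shape of the path. On that, along the path the bonds change in one stage. The midpoints of the individual bonds are worth writing down one by one: C2-C4 is half changed at 43% of the stretch of the path in which the bonds change; N5-H5 is half changed at 53% of that stretch; C4-H5 is half changed at 56% of that stretch.

Now the top. As for its position, the transition state lies at 54% of that stretch, and judged by how far the bond changes have come, the transition state is central. The things to look at there are the two distances of H5, to N5 and to C4, and the gap between the two carbonyl carbons. At the saddle point, 54% into the stretch of the path in which the bonds change, the electronic energy at B3LYP-D3(BJ)/def2-SVP in the gas phase stands at 86.9 kcal/mol above the minimum at the reactant end of the path; C4-H5 is 1.40 Å long (bond order 0.37), N5-H5 is 1.30 Å long (0.40), C2-C4 is 2.10 Å long (0.28). For one pair of bonds the comparison is explicit: at the transition state, C4-H5 is less advanced than C2-C4.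

Height of the top. The optimised path has an 86.9 kcal/mol barrier in electronic energy above the minimum at the reactant end of the path at B3LYP-D3(BJ)/def2-SVP in the gas phase. The single-point refinement on the same geometry yields a 90.0 kcal/mol barrier in electronic energy above the minimum at the reactant end of the path at ωB97M-V/def2-TZVP//B3LYP-D3(BJ)/def2-SVP in the gas phase.

Past the top, the thing to check is where H5 now sits, what remains between it and N5, and what remains between the two fragments. The computed path shows that 74% into the stretch of the path in which the bonds change, the electronic energy at B3LYP-D3(BJ)/def2-SVP in the gas phase stands at 72.9 kcal/mol above the minimum at the reactant end of the path; C4-H5 is 1.11 Å long (bond order 0.73), N5-H5 is 1.57 Å long (0.09), C2-C4 is 2.26 Å long (0.08).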